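`[BH3-:4][NH3+:8].CN(C)c1ccc([CH:7]=[O:1])cc1`

On the boron side of the reaction, B4 and N8 are directly bonded, and each of these two atoms otherwise carries only hydrogens: three on B4, H4 among them, and three on N8, H8 among them. As drawn, B4 bears a formal negative charge and N8 a formal positive charge. On the carbonyl side, C7 carries one hydrogen, a doubly bonded O1 and a benzene ring, while O1 has no further substituent. The ring bears a dimethylamino group on the carbon opposite the one attached to C7; the nitrogen of that group carries two methyl groups and bears no label. The reaction with its reacting atoms labelled is `[BH3-:4][NH3+:8].CN(C)c1ccc([CH:7]=[O:1])cc1>>[BH2:4][NH2:8].CN(C)c1ccc([CH2:7][OH:1])cc1`. As drawn, from left to right, this step is a transfer of two hydrogens from an amine borane to a carbonyl group.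

The named atoms can be traced across the arrow. H4 starts on B4 and ends on C7: the B4-H4 bond breaks and the H4-C7 bond forms. H8 starts on N8 and ends on O1: the H8-N8 bond breaks and the H8-O1 bond forms. Two bonds thus form and two break. C7-O1 drops to a single bond. In the alcohol `CN(C)c1ccc([CH2:7][OH:1])cc1`, C7 carries the former H4 and its original hydrogen as well as O1 and the ring, and O1 bears the former H8. The ring and the dimethylamino group stand unchanged on the product side, and the bond from C7 to the ring is kept. In `[BH2:4][NH2:8]`, B4 and N8 remain bonded to each other, each carrying two hydrogens, and both formal charges are gone. The two atoms that give up hydrogens are neighbours, and the two atoms that receive them are neighbours as well: B4 and N8 make up one bonded pair, C7 and O1 the other.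

How far a bond has come means the share that it has made of its change in Wiberg bond order between the path's two ends; energies are electronic, at B3LYP-D3(BJ)/def2-SVP, in the gas phase, counted from the complex of the two partners. 18.0 kcal/mol up to the saddle point, -6.6 kcal/mol from end to end of the path. The saddle point in numbers: H8-O1 1.27 Å (bond order 0.36), H4-C7 1.42 Å (bond order 0.41), H8-N8 1.21 Å (bond order 0.53) and B4-H4 1.37 Å (bond order 0.52). On the mean the four forming and breaking bonds have come 41% of their way at the saddle point; the 97 steps of its class computed alike show a median of 38%, eight of ten between 35% and 41%: this step lies at the upper edge of that span, within a point of its end. Of these steps the half with a reaction energy of -15.3 kcal/mol or under has its saddle points at a median of 38%, the other half at 39%: within a point of each other: in this class the two halves do not part; this step is of the less downhill half. Three classes, computed alike and ordered by their median reaction energies, each with that median and, behind it, the median of how far the bonds have come at its saddle points: an allylboration of an aldehyde, 67 steps: -36.4 kcal/mol, 38%; this step's class, 97 steps: -15.3 kcal/mol, 38%; a 1,3-shift of a silyl group from nitrogen to oxygen, 46 steps: +9.2 kcal/mol, 51%. Eight of ten or more of the steps of this step's class keep within 3 points of its median; allow for as much on a next step of the class.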